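`C[C:1]1(O)O[C:7]1(C)[CH:3]=[C:5]=O`

Two bonds carry the skeletal change: C1-C5 forms and C1-C7 breaks. In the reactant `C[C:1]1(O)O[C:7]1(C)[CH:3]=[C:5]=O`, C1 and C7 share a three-membered ring with an oxygen atom. C1 bears a methyl and a hydroxyl group. C7 bears a methyl group and the side chain that begins at C3 and continues to C5, the carbon of the cumulated carbonyl end. C1 therefore leaves C7 and attaches itself to C5, while the ring oxygen stays bonded to both C1 and C7. In the drawn structures C7-C3 rises to a double bond and C5-C3 drops to a single bond. The product `C[C:1]1(O)O[C:7](C)=[CH:3][C:5]1=O` is a five-membered ring made of C1, the oxygen, C7, C3 and C5, with the carbonyl group kept on C5 and the hydroxyl group still on C1. At the saddle point the reacting atoms C1, C7, C3 and C5 form a ring of four atoms. The saddle point and the minima on both sides were optimised at B3LYP-D3(BJ)/def2-SVP, and every other level enters as a single point on those structures.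

How high is the barrier for this shift of C1, and how does the number differ from one level to the next? What does the dispersion term contribute? The convention comes before any energy: barriers are counted from the minimum at the reactant end of the path; unless something else is named they are given in electronic energy, in the gas phase, at B3LYP-D3(BJ)/def2-SVP. For the migration of C1 the geometry's own level yields a 46.5 kcal/mol barrier in electronic energy above the minimum at the reactant end of the path at B3LYP-D3(BJ)/def2-SVP in the gas phase. The same treatment stripped of its dispersion term leads to a 46.9 kcal/mol barrier in electronic energy above the minimum at the reactant end of the path at B3LYP/def2-SVP//B3LYP-D3(BJ)/def2-SVP in the gas phase. The third level returns a 50.1 kcal/mol barrier in electronic energy above the minimum at the reactant end of the path at ωB97M-V/def2-TZVP//B3LYP-D3(BJ)/def2-SVP in the gas phase.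

The energy between the two ends of the path is the next quantity. The ring-enlarged product is reached with a reaction energy of -36.8 kcal/mol in electronic energy between the minima at the two ends of the path at B3LYP-D3(BJ)/def2-SVP in the gas phase. The dispersion-free single points provide a reaction energy of -36.6 kcal/mol in electronic energy between the minima at the two ends of the path at B3LYP/def2-SVP//B3LYP-D3(BJ)/def2-SVP in the gas phase. The remaining level has a reaction energy of -34.6 kcal/mol in electronic energy between the minima at the two ends of the path at ωB97M-V/def2-TZVP//B3LYP-D3(BJ)/def2-SVP in the gas phase.

The shifts against the geometry's own level come in the same sequence. As for dispersion, at B3LYP-D3(BJ)/def2-SVP, in electronic energy, the D3(BJ) dispersion term moves the barrier, counted from the minimum at the reactant end of the path, by 0.4 kcal/mol, which counts as about the same. For the other level, going from B3LYP-D3(BJ)/def2-SVP to ωB97M-V/def2-TZVP//B3LYP-D3(BJ)/def2-SVP, in electronic energy in the gas phase, raises the barrier, counted from the minimum at the reactant end of the path, by 3.5 kcal/mol.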